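The groups at the reacting atoms can be read off the drawing: `C1COC([c:2]2[n:9][n:4][cH:1][n:5][n:11]2)O1.C[C:10]#[CH:3]>>C[C:10]1=[CH:3][C@:2]2(C3OCCO3)[N:9]=[N:4][C@H:1]1[N:5]=[N:11]2`. The step drawn here, read from left to right, is a Diels-Alder reaction of an azine with an alkyne. The azine is a six-membered ring of two carbons and four nitrogens. C1 carries a hydrogen. C2 carries a five-membered cyclic acetal, joined through the carbon that stands between its two oxygens. Each ring carbon has two nitrogen neighbours: N4 and N5 at C1, N9 and N11 at C2. The alkyne has a methyl group on C10 and a hydrogen on C3. Two bonds form, C1-C10 and C2-C3: the methyl-bearing alkyne carbon joins the hydrogen-bearing ring carbon, and the hydrogen-bearing alkyne carbon joins the acetal-bearing ring carbon. C10-C3 becomes a double bond. C1-N4, C1-N5, N9-C2 and N11-C2 each drop to a single bond, while N4-N9 and N5-N11 each rise to a double bond. The product is a bicycle with C1 and C2 as its bridgeheads. As its zero a barrier has the separated molecules; the structures are the gas-phase ones throughout, and a solvent model is laid on them in single-point calculations; the barriers told here are electronic energies, all at B3LYP-D3(BJ)/def2-SVP. For this step a barrier of 11.7 kcal/mol in a conductor-like polarizable continuum model of acetonitrile stands beside one of 13.8 kcal/mol in the SMD (solvation model based on density) continuum model of acetonitrile, a shift of +2.1 kcal/mol with the change of model. In the class as counted, 182 steps, the barrier shifts by a median of +1.8 kcal/mol, in eight of ten steps by +1.3 kcal/mol to +2.3 kcal/mol; this step is one of the counted; it lies within that span. Where a further step of this class comes in, add 1.8 kcal/mol to the value in the conductor-like model of acetonitrile, and the result estimates that step's barrier in the SMD model of acetonitrile; the margin on that is 0.5 kcal/mol (so far does the span reach from its median); the margin tells how well the one model's barrier can stand in for the other's, nothing on either model's accuracy. Taking this step as the case, 11.7 kcal/mol plus 1.8 kcal/mol is 13.5 kcal/mol, while the SMD model of acetonitrile gives 13.8 kcal/mol; the two lie 0.3 kcal/mol apart, inside the margin; with nothing added the gap would be 2.1 kcal/mol.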